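The ring of atoms in which the bonds change is drawn in this reaction: `C[CH:2](C)[CH:6]=O.N[CH:3]=[O:5]>>C[CH:2](C)[CH:3](N)[O:5][CH:6]=O`. The steps classed with this one are steps that start from two molecules, taken from a public data set and computed anew; they share one pattern of bonds with it: a carbon-carbon bond forms, a carbon-oxygen bond forms, a carbon-carbon bond breaks and a carbon-oxygen double bond becomes a single bond. In the steps of one class the same bonds change and the same ones share an atom; the members have at most 10 non-hydrogen atoms.

One molecule, `C[CH:2](C)[CH:6]=O`, is isobutyraldehyde. In it, C2 carries two methyl groups and one hydrogen and is bonded to the aldehyde carbon C6, which carries one hydrogen and a doubly bonded oxygen that bears no label. The other molecule, `N[CH:3]=[O:5]`, is formamide. Its carbon C3 carries an amino group and one hydrogen and is doubly bonded to O5. At the saddle point, C2, C3, O5 and C6 make up a ring of four atoms, and the four bonds that change are the sides of that ring. C2-C6 breaks, and this is the one carbon-carbon bond of the aldehyde's skeleton that is lost. C3-O5 drops to a single bond. C2-C3 forms, a new bond between the carbon skeletons of the two molecules. C6-O5 forms, a new carbon-oxygen bond. The product, `C[CH:2](C)[CH:3](N)[O:5][CH:6]=O`, is a formate ester. In it, C2 bears C3 in place of C6, C3 bears C2 and singly bonded O5 beside its amino group and hydrogen, and C6 bears O5 in place of C2.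

In this class two molecules meet at the saddle point; level, geometries and harmonic frequencies: B3LYP-D3(BJ)/def2-SVP; ideal gases, 298.15 K, 1 atm each; barriers count from the separated molecules. The Gibbs free energy of activation is the electronic barrier plus the changes in zero-point energy and thermal enthalpy, plus the entropy term, which is minus the temperature times the change in entropy. In electronic energy the barrier is 63.7 kcal/mol, in free energy 77.4 kcal/mol: this step's correction comes to +13.7 kcal/mol. By itself the entropy term is +13.7 kcal/mol: two molecules that moved freely are one unit at the saddle point, and that motion is now vibration. The class is counted over 72 steps: their median correction is +13.2 kcal/mol, and four in five of them fall between +11.1 kcal/mol and +15.2 kcal/mol; the step told here lies inside that range. The rule to carry over: electronic barrier plus 13.2 kcal/mol gives the barrier in free energy, within 2.1 kcal/mol for at least four in five counted steps. Applied here the rule yields 76.9 kcal/mol, the calculation 77.4 kcal/mol; that leaves 0.5 kcal/mol, which is inside the margin.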